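Looking at `C[c:1]1[n:2][c:3](C)[nH][c:7]1O` next to `C[C:1]1=[N:2][C:3]2(C)N[C:7]12O`, the forecaster thought at once of what the flat five-membered ring would have to give up. Let us put that on the board. C3 and C7 are both joined to the ring nitrogen that bears the hydrogen. In the product the new bond C7-C3 forms, which closes a ring of three atoms from C3, C7 and that nitrogen. What remains is a four-membered ring of C1, N2, C3 and C7. C3 carries a methyl group and C7 carries the hydroxyl group. No atom leaves and no drawn bond breaks.

The forecaster reasoned that the whole cost would be paid in electronic reorganisation and in the tension of the small fused rings. It reasoned that the cyclic conjugation of the starting ring would be removed entirely, and that only one isolated imine would remain. The forecaster judged that the methyl and hydroxyl groups might ease the pyramidalisation at C3 and C7, but that this would count for little against the penalty. The barrier was expected to lie above an already costly product, since in the forecaster's view the conjugation would be gone at the saddle point while the new bond was still long. From so steep a climb the forecaster concluded that the transition state would look like the product. The forecaster pictured the ring already bent there, and it reasoned that the two carbons would have come a good part of the way toward a single bond.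

Now we go through what the calculation gives, starting with the geometry. At the saddle point the calculation puts C7-C3 at 1.97 Å at the transition state, and the forecast of 1.98 Å for C7-C3 is 0.01 Å longer than the calculated value and counts as a hit. For reference, the calculation finds C7-C3 at 1.46 Å at the product end of the path.

How high is the climb? A word on conventions: energies are given in electronic energy at ωB97M-V/def2-TZVP//B3LYP-D3(BJ)/def2-SVP in the gas phase, unless something else is named, and a barrier is counted from the minimum at the reactant end of the path. Across the methods, the calculation says that the barrier in electronic energy above the minimum at the reactant end of the path in the gas phase, always with the saddle point and the minima on both sides as optimised at B3LYP-D3(BJ)/def2-SVP, comes to 103.8 kcal/mol at B3LYP-D3(BJ)/def2-SVP, 101.2 kcal/mol at M06-2X/def2-TZVP and 99.1 kcal/mol at ωB97M-V/def2-TZVP. On the barrier: the blind forecast of 72.0 kcal/mol for the barrier in electronic energy above the minimum at the reactant end of the path at ωB97M-V/def2-TZVP//B3LYP-D3(BJ)/def2-SVP in the gas phase lies 27.1 kcal/mol under the calculated value. The bicycle itself sits, according to the calculation, at a reaction energy of 70.4 kcal/mol in electronic energy between the minima at the two ends of the path at ωB97M-V/def2-TZVP//B3LYP-D3(BJ)/def2-SVP in the gas phase.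

How far have the bonds come at the top? Again a convention: by bond order is meant the Wiberg bond order in the IAO basis, by charge the IAO charge, at B3LYP-D3(BJ)/def2-SVP. The calculation gives a bond order of 0.34 for C7-C3 at the transition state, and C7-C3 has made 30% of its change in bond order. Around the four-membered ring it gives a bond order of 1.13 for C7-C1, a bond order of 1.56 for C1-N2 and a bond order of 1.03 for C3-N2. As for the course of the path, along the path the bonds change in one stage. On the position of the transition state: the blind forecast that the transition state would be late does not hold: this is an early transition state.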